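The forecaster's first thought on seeing `N[CH:6]([OH:4])C[C:2](=[O:1])O` next to `N[C:6](=[O:4])C[CH:2](O)[OH:1]` was that one carbon would be oxidised while the other would be reduced in a single motion. Read off the drawn structures, the job is plain enough. C6 carries an amino group, the hydroxyl oxygen O4 and the hydrogen H6. C2 is the carboxyl carbon, with O1 as its carbonyl oxygen, and one methylene group links the two carbons. In the labelled form the step is `N[CH:6](C[C:2](O)=[O:1])[OH:4]>>N[C:6](C[CH:2](O)[OH:1])=[O:4]`. H6 leaves C6 and ends up on C2, and H4 leaves O4 and ends up on O1. Two bonds form and two bonds break, and the reacting atoms close a ring of six atoms at the transition state.

The forecaster reasoned that the giving side was well prepared, with the nitrogen lone pair pushing on the departing hydrogen. It thought that the amino group would also steady the new carbonyl at C6. The receiving carbon was expected to be the difficulty. The forecaster argued that C2 already bears a hydroxyl oxygen feeding a lone pair into the carbonyl, so that it should take up a hydride only reluctantly. A demanding climb was expected for that reason, with both hydrogens in flight at the top. For the proton, the forecaster assumed that the oxygen-to-oxygen shift would run in front of the hydride motion, because O1 should turn basic as the hydride arrives. The bond from H4 to O1 was therefore expected to be the shorter of the two bonds to H4 at the top. The forecaster judged that the gain at the amide would roughly offset the loss at the diol, so that the top of the path should lie around its middle.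

Now to the calculation, geometry to begin with. In the starting minimum the hydroxyl group has O4-H4 measuring 0.97 Å at the reactant end of the path. The optimised saddle point has O4-H4 measuring 1.05 Å at the transition state. On this breaking bond, the forecast of 1.30 Å for O4-H4 was 0.25 Å too long. The other contact of H4 comes next, and the same structure shows O1-H4 measuring 1.48 Å. The forecast of 1.15 Å for O1-H4 was 0.33 Å too short. For the hydrogen that travels between the carbons, the saddle point shows C6-H6 measuring 1.71 Å and C2-H6 measuring 1.54 Å.

Lengths alone leave open how much bonding each contact holds. A note on the terms: the charges are IAO charges and the bond orders are of Wiberg's kind, in the IAO basis, at B3LYP-D3(BJ)/def2-SVP. On the carbon side, C6-H6 has covered 67% of the way to its product bond order at the transition state, and C2-H6 has covered 46% of the way to its product bond order. On the oxygen side, O4-H4 has covered 27% of the way to its product bond order, and O1-H4 has covered 25% of the way to its product bond order. As for the sequence, along the path O4-H4 lags behind C6-H6, and along the path O4-H4 and O1-H4 change together. The forecast that the proton shift would run in front of the hydride motion does not hold. The travelling hydrogen carries 0.07 e on H6 at the reactant end of the path and then -0.15 e on H6 at the transition state. Across the set, on average the four forming and breaking bonds stand at 41% of their change in bond order. Where the top of the path lies is the next question: the blind forecast that the transition state would be central holds: the saddle point is central.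

What remains is the height of the climb. One convention applies: unless something else is named, an energy here is an electronic energy at ωB97M-V/def2-TZVP on geometries from B3LYP-D3(BJ)/def2-SVP in the gas phase, and a barrier is counted from the minimum at the reactant end of the path. Between its two ends the step has a -3.0 kcal/mol reaction energy in electronic energy between the minima at the two ends of the path at ωB97M-V/def2-TZVP//B3LYP-D3(BJ)/def2-SVP in the gas phase. The saddle point stands for a barrier of 59.1 kcal/mol in electronic energy above the minimum at the reactant end of the path at ωB97M-V/def2-TZVP//B3LYP-D3(BJ)/def2-SVP in the gas phase. The blind forecast of 50.0 kcal/mol for the barrier in electronic energy above the minimum at the reactant end of the path at ωB97M-V/def2-TZVP//B3LYP-D3(BJ)/def2-SVP in the gas phase was 9.1 kcal/mol too low.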